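Exam question: follow the step `COC(=O)[N-:7]/[N+:3](C)=[N:8]/C.COC[C:9]#[CH:2]>>COC[C:9]1=[CH:2][N:7](C(=O)OC)[N:3](C)[N:8]1C` along its path, and state where its transition state lies, how high it stands and what reaction energy the step has.

Answer: at the reactant end stand the two partners as drawn. One partner, `COC(=O)[N-:7]/[N+:3](C)=[N:8]/C`, is an open chain of three nitrogen atoms, N7, N3 and N8. N7 carries the methoxycarbonyl group and the formal negative charge. N3, in the middle of the chain, carries a methyl group and the formal positive charge. N8 carries the other methyl group and is joined to N3 by a double bond as drawn. The other partner, `COC[C:9]#[CH:2]`, has a triple bond between C9 and C2: C2 carries the hydrogen atom and C9 carries the methoxymethyl group.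

The step drawn here, read from left to right, is a 1,3-dipolar cycloaddition of an azimine to an alkyne.

Two bonds form, N8-C9 and N7-C2, and each joins an end of the nitrogen chain to an end of the alkyne. The drawn product `COC[C:9]1=[CH:2][N:7](C(=O)OC)[N:3](C)[N:8]1C` has a five-membered ring of C9, C2, N7, N3 and N8. N8-N3 drops to a single bond. C9-C2 stands in that ring as a double bond. The product as drawn carries no formal charges, and each substituent stays on its atom.

Now to the path: unless something else is named, an energy here is an electronic energy at B3LYP-D3(BJ)/def2-SVP in the gas phase, and a barrier is counted from the complex of the two partners. By bond order is meant the Wiberg bond order in the IAO basis.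

The bonds to look at are N8-C9 and N7-C2: at 25% of the stretch of the path in which the bonds change the electronic energy at B3LYP-D3(BJ)/def2-SVP in the gas phase is 16.7 kcal/mol above the complex of the two partners, with N8-C9 at 2.41 Å (bond order 0.14), N7-C2 at 2.35 Å (0.15).

Where does the transition state lie? The transition state lies at 42% of the stretch of the path in which the bonds change.

How far have the bond changes come at that point? Judged by how far the bond changes have come, the transition state is early.

How high does the transition state stand? The calculation gives a barrier of 19.3 kcal/mol in electronic energy above the complex of the two partners at B3LYP-D3(BJ)/def2-SVP in the gas phase. Beside it stands a barrier of 20.8 kcal/mol in electronic energy above the complex of the two partners at ωB97M-V/def2-TZVP//B3LYP-D3(BJ)/def2-SVP in the gas phase.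

The path runs in one stage.

Back to N8-C9 and N7-C2, now on the product side of the transition state, where at 75% of the stretch of the path in which the bonds change the electronic energy at B3LYP-D3(BJ)/def2-SVP in the gas phase is 0.7 kcal/mol below the complex of the two partners, with N8-C9 at 1.82 Å (bond order 0.77), N7-C2 at 1.69 Å (0.80).

The point at 75% of that stretch is not the path's end: its energy stands 44.0 kcal/mol above the minimum at the product end of the path. The calculation gives a reaction energy in electronic energy between the minima at the two ends of the path at B3LYP-D3(BJ)/def2-SVP in the gas phase that comes to -44.7 kcal/mol.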